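How far can the median of a class stand in for one of its members? The question can only be put to a case whose structures are known, so the structures come before anything else.

The reactant is `Cc1ccoc1N`, with labels `C[c:9]1[c:2](N)o[cH:4][cH:8]1`. It is a ring of five atoms, one of them oxygen. C2 bears the amino group and is bonded to the ring oxygen; C9 bears the methyl group; C8 and C4 each carry a hydrogen, and C4 is the other neighbour of the oxygen. The product is `C[C:9]1=[CH:8][C@@H:4]2O[C@@:2]21N`. What has to happen between the two drawings? C2-C4 forms across the ring. C2 and C4 are both bonded to the oxygen already, so the new bond closes a ring of three atoms with it. As drawn, C9-C8 rises to a double bond.

To what is this reaction being compared, and by what right? What makes these reactions one class: C2-C4 forms, and C2-C9 and C9-C8 and C4-C8 change their bond order; one reactant molecule; the RGD1 data set, computed anew at B3LYP-D3(BJ)/def2-SVP. Nothing else is shared by rule. The numbers of the class are counted over the 39 reactions of this class from the RGD1 data set that we have computed anew, each with a path of our own that joins its two ends.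

What must be known about the saddle point before energies are asked for? The distance across which the new bond closes. Across the counted reactions there is a median C2-C4 length of 1.86 Å at the transition states of the class, and further out a 90th-percentile C2-C4 length of 1.94 Å. What does that say for the present case, when the case itself is held back? Here the class card's estimate of 1.86 Å for C2-C4 at the transition state, made without this reaction, came out exactly right. The optimised saddle point of this reaction has C2-C4 at 1.86 Å at the transition state. Where on the path does it lie? According to the calculation, the transition state is early.

A length is one thing; a height is another. Before a height is named, its terms have to be fixed: energies are given in electronic energy at ωB97M-V/def2-TZVP//B3LYP-D3(BJ)/def2-SVP in the gas phase, unless something else is named, and a barrier is counted from the minimum at the reactant end of the path.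

What height does the comparison set offer? Its barriers have a median barrier of the class of 86.2 kcal/mol in electronic energy above the minimum at the reactant end of the path. How wide do they spread toward the top? The upper mark is a 90th-percentile barrier of the class of 91.3 kcal/mol. The energy change from end to end has a median reaction energy of the class of 57.2 kcal/mol in electronic energy.

Now the test itself. For this reaction, the class card's estimate of 86.1 kcal/mol for the barrier in electronic energy above the minimum at the reactant end of the path at ωB97M-V/def2-TZVP//B3LYP-D3(BJ)/def2-SVP in the gas phase, made without this reaction, came out 2.2 kcal/mol too low. How is such a miss to be weighed? What is needed is a record of how the same procedure does elsewhere, and the card carries a mean absolute error of 5.7 kcal/mol for the card's own estimate of the barrier in electronic energy (the median of the other members), each member left out in turn. How often does it land close? By the same count, for 23% of the members the left-out estimate lies within two kcal/mol of the calculated barrier.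

Last come the energies that belong to this molecule alone. From end to end the path shows a reaction energy of 62.6 kcal/mol in electronic energy between the minima at the two ends of the path at ωB97M-V/def2-TZVP//B3LYP-D3(BJ)/def2-SVP in the gas phase. And the climb that the median was asked to stand in for comes out as a barrier of 88.3 kcal/mol in electronic energy above the minimum at the reactant end of the path at ωB97M-V/def2-TZVP//B3LYP-D3(BJ)/def2-SVP in the gas phase.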